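`C=C(C)[C:5](N)([C-:1]=[NH2+:2])[NH:7]N`

The forecaster thought at once of a shift of the hydrazino nitrogen N7 between two neighbouring carbons. The drawn structures set the frame. In the reactant `C=C(C)[C:5](N)([C-:1]=[NH2+:2])[NH:7]N`, C5 carries an isopropenyl group, an amino group, the nitrogen N7 of the hydrazino group and the carbon C1. C1 is drawn with a formal negative charge and a double bond to N2, which is drawn with a formal positive charge. In the product `C=C(C)/[C:5](N)=[C:1](/[NH:7]N)[NH2:2]` the nitrogen N7 stands on C1, a double bond is drawn between C5 and C1, and C1-N2 has dropped to a single bond. The N7-C1 bond forms, and the N7-C5 bond breaks.

The forecaster pictured C1 as a divalent carbon whose empty orbital would be fed by the lone pair of N2. It reasoned that N7 could slide across through a bridged arrangement, bonded to both carbons at once. The forecaster argued that the lone pair on N7 should make it a good migrating group, since it could donate toward C1 while its bond to C5 loosened. The forecaster thought that the donation from N2 would make C1 a poorer acceptor, and it reasoned that the barrier should reflect this reluctance to rearrange. For the geometry, the bridging nitrogen was expected to sit unevenly, closer to the carbon it leaves than to the carbon it joins. The forming bond should then still be long, and the breaking bond was expected to be stretched beyond a normal single bond. Weighing the expected release of energy against the bridged character, the forecaster judged that the transition state would be central.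

In the calculation, the path runs in one stage, and the reacting atoms C1, C5 and N7 form a ring of three atoms at the saddle point. The geometry of that ring comes next. The optimised saddle point has N7-C1 at 1.55 Å at the transition state; the forecast of 1.95 Å for N7-C1 was 0.40 Å too long. For reference, the same contact ends as N7-C1 at 1.44 Å at the product end of the path. The bond that is given up starts as N7-C5 at 1.49 Å at the reactant end of the path. At the saddle point the structure shows N7-C5 at 1.86 Å at the transition state. On this second distance, the forecast of 1.68 Å for N7-C5 was 0.18 Å too short.

How far the bonds have come is a matter of bond orders, and here the charges are IAO charges and the bond orders are of Wiberg's kind, in the IAO basis, at B3LYP-D3(BJ)/def2-SVP. The analysis assigns a bond order of 0.80 for N7-C1 at the transition state and a bond order of 0.44 for N7-C5. In terms of progress, N7-C1 has made 78% of its change in bond order, and N7-C5 has made 54% of its change in bond order. On average the two forming and breaking bonds stand at 66% of their change in bond order. As to the place of the saddle point along the path, the blind forecast that the transition state would be central does not hold: this is a late transition state.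

The height of the climb remains. For the energies, the level is ωB97M-V/def2-TZVP//B3LYP-D3(BJ)/def2-SVP in the gas phase and the energies are given in electronic energy, unless something else is named; a barrier is counted from the minimum at the reactant end of the path. The two ends of the path are separated by a reaction energy of -29.4 kcal/mol in electronic energy between the minima at the two ends of the path at ωB97M-V/def2-TZVP//B3LYP-D3(BJ)/def2-SVP in the gas phase. The geometry level itself yields a 26.6 kcal/mol barrier in electronic energy above the minimum at the reactant end of the path at B3LYP-D3(BJ)/def2-SVP in the gas phase. A second functional returns a 29.6 kcal/mol barrier in electronic energy above the minimum at the reactant end of the path at M06-2X/def2-TZVP//B3LYP-D3(BJ)/def2-SVP in the gas phase. The reference value is a 30.2 kcal/mol barrier in electronic energy above the minimum at the reactant end of the path at ωB97M-V/def2-TZVP//B3LYP-D3(BJ)/def2-SVP in the gas phase. The blind forecast of 27.0 kcal/mol for the barrier in electronic energy above the minimum at the reactant end of the path at ωB97M-V/def2-TZVP//B3LYP-D3(BJ)/def2-SVP in the gas phase was 3.2 kcal/mol too low.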